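Let us start with what hangs on which carbon, and put the step on the board: `CO[C:2](/[CH:8]=[CH:9]/CCC[CH:5]=[CH2:4])=[CH2:6]>>CO[C:2]1=[CH:8][C@H:9]2CCC[C@H:5]2[CH2:4][CH2:6]1`. On the left, C2 carries the methoxy group and stands between C6, a methylene end, and C8. C8 is double-bonded to C9, and C9 carries a tether of three methylene groups. That tether ends at C5, which is double-bonded to C4, the second methylene end. As drawn, from left to right, this step is an intramolecular Diels-Alder reaction. On the right we count a six-membered ring fused to a five-membered ring, and the methoxy group sits on a ring double bond.

Now for the bonds. C9-C5 forms, and C6-C4 forms. C8-C2 rises to a double bond. C9-C8, C2-C6 and C5-C4 each drop to a single bond.

What would one expect from these structures alone? The forecaster reasoned that the methoxy group would push electron density mainly toward C6. It expected the terminal carbon C4 to be the best site for first contact. The forecaster concluded that C6-C4 should change before C9-C5, because C9-C5 would join two substituted carbons with the tether attached. It expected one saddle and no intermediate. That would make a path of one stage. The forecaster judged that the transition state should be central, midway in bond formation. It thought the unactivated alkene should make the climb demanding. It also reasoned that the tether should remove much of the orientational cost.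

We now walk the path from the reactant end. The level is B3LYP-D3(BJ)/def2-SVP in the gas phase, the energies are given in electronic energy and a barrier is counted from the minimum at the reactant end of the path, unless something else is named. Bond orders are Wiberg bond orders in the IAO basis.

Where does the transition state lie? 45% of the stretch of the path in which the bonds change lies before the transition state. At that point we look at C9-C5 and C6-C4: at 45% of the stretch of the path in which the bonds change, the electronic energy at B3LYP-D3(BJ)/def2-SVP in the gas phase is 22.3 kcal/mol above the minimum at the reactant end of the path, with C9-C5 at 2.30 Å (bond order 0.33), C6-C4 at 2.15 Å (0.43). And how far have the bond changes come there? The blind forecast that the transition state would be central does not hold: judged by how far the bond changes have come at the transition state, 38% on average (under 40% early, over 60% late), the transition state is early; the per cent of the stretch says where it lies on the way, which is another measure.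

How high is the climb? The calculation arrives at a barrier of 28.2 kcal/mol at ωB97M-V/def2-TZVP//B3LYP-D3(BJ)/def2-SVP in the gas phase, in electronic energy, above the minimum at the reactant end of the path. On the path itself stands a barrier of 22.3 kcal/mol at B3LYP-D3(BJ)/def2-SVP in the gas phase, in electronic energy, above the minimum at the reactant end of the path. The blind forecast of 26.0 kcal/mol for the barrier in electronic energy above the minimum at the reactant end of the path at B3LYP-D3(BJ)/def2-SVP in the gas phase was 3.7 kcal/mol too high.

Do C6-C4 and C9-C5 change together or one after the other? The blind forecast that C6-C4 would change before C9-C5 along the path has the numbers leaning in its favour: they put C6-C4 ahead, though not by enough on every measure for a firm call. The forecast that the path would run in one stage holds: along the path the bonds change in one stage.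

We read C9-C5 and C6-C4 once more on the way down the board: at 98% of the stretch of the path in which the bonds change, the electronic energy at B3LYP-D3(BJ)/def2-SVP in the gas phase is 18.3 kcal/mol below the minimum at the reactant end of the path, with C9-C5 at 1.74 Å (bond order 0.90), C6-C4 at 1.60 Å (0.97). The path goes on beyond the point at 98% of that stretch: the energy there is still 15.5 kcal/mol above the minimum at the product end of the path. The whole step has a -33.8 kcal/mol reaction energy at B3LYP-D3(BJ)/def2-SVP in the gas phase, in electronic energy, between the minima at the two ends of the path.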